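Start with the groups on and next to the reacting atoms in `C[Si](C)(C)O/[C:5](=[CH:6]/[CH:3]=[N:4]/C)[CH3:8]>>C[Si](C)(C)O[C:5](/[CH:6]=[CH:3]\[NH:4]C)=[CH2:8]`. Where does H8 sit? It sits on C8, a methyl carbon with three hydrogens, H8 among them, and C8 is attached to C5. What else does C5 carry? It bears the trimethylsilyloxy group through its oxygen, and it is double-bonded to C6. C6 and C3 each bear one hydrogen and are joined by a single bond. C3 is double-bonded to N4, and N4 bears a methyl group. You can read a chain of five heavy atoms off the drawing: C8, C5, C6, C3, N4. The step drawn here, read from left to right, is a [1,5] sigmatropic shift of hydrogen from a methyl group, cis to the imine carbon and facing the lone pair of nitrogen, to the nitrogen of a 1-azadiene, giving a dienamine. Which bonds must change? H8-C8 breaks and H8-N4 forms. And the chain between them? C8-C5 rises to a double bond, C5-C6 drops to a single bond, C6-C3 rises to a double bond, and C3-N4 drops to a single bond. What is new in the product, `[CH2:8]=[C:5](/[CH:6]=[CH:3]\[NH:4]C)O[Si](C)(C)C`? C8 is now a methylene end, N4 bears the former H8 beside its methyl group, and the new C6-C3 double bond has C5 and N4 cis to each other as drawn. In this class one molecule passes through the saddle point; its barriers here are measured from the reactant at its lowest located minimum, at B3LYP-D3(BJ)/def2-SVP, on that level's own geometries and harmonic frequencies, the gas ideal at 1 atm, 298.15 K. To the electronic barrier are added the changes in zero-point energy and thermal enthalpy and the entropy term, which is minus the temperature times the change in entropy. In free energy the barrier of this step reads 22.9 kcal/mol, in electronic energy 25.0 kcal/mol: they differ by the correction, -2.1 kcal/mol. 193 steps of the class are counted: their median correction is -1.8 kcal/mol, and four of five run from -2.2 kcal/mol to -1.2 kcal/mol; this step's correction lies inside that range. With only the electronic barrier of a further step in hand: take off 1.8 kcal/mol, keep 0.6 kcal/mol as margin; at least four of five counted steps lay inside. Applied here the rule yields 23.2 kcal/mol, the calculation 22.9 kcal/mol; that leaves 0.3 kcal/mol, which is inside the margin.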